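I begin with the drawing: `CCO[C:8](/[CH:3]=[N:4]/C)=[CH:2]/[O:7][SiH:1](C)C>>CCO/[C:8](=[CH:3]/[N:4](C)[SiH:1](C)C)[CH:2]=[O:7]`. Si1 carries one hydrogen and two methyl groups, and it sits on O7. O7 is bonded to C2, and C2 is double-bonded to C8. C8 carries the ethoxy group and is bonded to C3. C3 is double-bonded to N4, and N4 carries a methyl group. So silicon starts at one end of this chain, and the bare nitrogen waits at the other.

As drawn, from left to right, this step is a 1,5-shift of a silyl group from oxygen to nitrogen.

I fix the bookkeeping now. N4-Si1 forms. O7-Si1 breaks. C2-O7 rises to a double bond and C3-C8 rises to a double bond. N4-C3 drops to a single bond and C8-C2 drops to a single bond.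

How high is the pass? The forecaster pictured a pentacoordinate silicon bridging O7 and N4. It thought the chain needed no costly rotation. It reasoned that silicon would tolerate the bridge. The forecaster expected the groups on silicon to offer small resistance. It expected the ethoxy group to feed electron density into the chain and help the transition state.

And the balance of the step? The forecaster reasoned that the bonds traded would largely offset each other. It expected the preference of silicon for oxygen to outweigh the conjugation of the product, leaving the product above the reactant.

Now I need energies. What follows is electronic energy at ωB97M-V/def2-TZVP on geometries from B3LYP-D3(BJ)/def2-SVP in the gas phase wherever nothing else is named, with each barrier counted from the reactant at its lowest located minimum.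

I start with the bare saddle point, which stands at a 6.9 kcal/mol barrier in electronic energy above the reactant at its lowest located minimum at ωB97M-V/def2-TZVP//B3LYP-D3(BJ)/def2-SVP in the gas phase. On the height of this pass, the blind forecast of 22.0 kcal/mol for the barrier in electronic energy above the reactant at its lowest located minimum at ωB97M-V/def2-TZVP//B3LYP-D3(BJ)/def2-SVP in the gas phase lies 15.1 kcal/mol over the calculated value.

I go on through the kinds of energy. Zero-point energy is the vibrational energy that a molecule keeps even at absolute zero. With that term in place I have a 7.5 kcal/mol barrier in electronic energy with zero-point energy above the reactant at its lowest located minimum at ωB97M-V/def2-TZVP//B3LYP-D3(BJ)/def2-SVP in the gas phase. Enthalpy comes next, with a 6.5 kcal/mol barrier in enthalpy above the reactant at its lowest located minimum at ωB97M-V/def2-TZVP//B3LYP-D3(BJ)/def2-SVP in the gas phase. Free energy brings a 10.4 kcal/mol barrier in free energy (harmonic, 1 atm) above the reactant at its lowest located minimum at ωB97M-V/def2-TZVP//B3LYP-D3(BJ)/def2-SVP in the gas phase. Treating the low modes after Grimme gives a 9.4 kcal/mol barrier in free energy (low modes after Grimme, 1 atm) above the reactant at its lowest located minimum at ωB97M-V/def2-TZVP//B3LYP-D3(BJ)/def2-SVP in the gas phase. I change the standard state and find a 10.4 kcal/mol barrier in free energy (harmonic, 1 M) above the reactant at its lowest located minimum at ωB97M-V/def2-TZVP//B3LYP-D3(BJ)/def2-SVP in the gas phase. With the Grimme treatment, that state gives a 9.4 kcal/mol barrier in free energy (low modes after Grimme, 1 M) above the reactant at its lowest located minimum at ωB97M-V/def2-TZVP//B3LYP-D3(BJ)/def2-SVP in the gas phase.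

I keep the geometries and change the method. The barrier in electronic energy above the reactant at its lowest located minimum in the gas phase, always with the saddle point and the minima on both sides as optimised at B3LYP-D3(BJ)/def2-SVP, comes to 4.8 kcal/mol at B3LYP-D3(BJ)/def2-SVP, 7.3 kcal/mol at M06-2X/6-311+G(d,p), 7.1 kcal/mol at ωB97X-D/6-311+G(d,p), 4.9 kcal/mol at ωB97X-D/def2-SVP and 6.9 kcal/mol at ωB97M-V/def2-TZVP. I take the shifts one at a time. Set against B3LYP-D3(BJ)/def2-SVP, M06-2X/6-311+G(d,p)//B3LYP-D3(BJ)/def2-SVP raises the barrier, counted from the reactant at its lowest located minimum, by 2.5 kcal/mol, both in electronic energy in the gas phase. Then, set against B3LYP-D3(BJ)/def2-SVP, ωB97X-D/6-311+G(d,p)//B3LYP-D3(BJ)/def2-SVP raises the barrier, counted from the reactant at its lowest located minimum, by 2.3 kcal/mol, both in electronic energy in the gas phase. And last, set against B3LYP-D3(BJ)/def2-SVP, ωB97X-D/def2-SVP//B3LYP-D3(BJ)/def2-SVP moves the barrier, counted from the reactant at its lowest located minimum, by 0.1 kcal/mol, which counts as about the same, both in electronic energy in the gas phase.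

Where does the step lead? The path ends with a reaction energy in electronic energy between the minima at the two ends of the path at ωB97M-V/def2-TZVP//B3LYP-D3(BJ)/def2-SVP in the gas phase that comes to 1.1 kcal/mol. Beside it stands a reaction energy in electronic energy between the minima at the two ends of the path at B3LYP-D3(BJ)/def2-SVP in the gas phase that comes to -1.3 kcal/mol. The relaxed molecules show a reaction energy in electronic energy between the separate, relaxed molecules of the two sides at ωB97M-V/def2-TZVP//B3LYP-D3(BJ)/def2-SVP in the gas phase that comes to 2.7 kcal/mol. The blind forecast of 2.0 kcal/mol for the reaction energy in electronic energy between the separate, relaxed molecules of the two sides at ωB97M-V/def2-TZVP//B3LYP-D3(BJ)/def2-SVP in the gas phase lies 0.7 kcal/mol under the calculated value and counts as a hit.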